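Reading the drawing first: `CC(C)/[N:8]=[C:1](\C)[N-:5][N+:7]#[C:6]C1OCCO1>>CC(C)[n:8]1[c:1](C)[n:5][n:7][c:6]1C1OCCO1`

N8 carries the isopropyl group and is drawn with a double bond to C1. C1 carries a methyl group and has N5 as its other ring-to-be neighbour, with the formal negative charge on N5. N5 is bonded to N7, which has the formal positive charge. N7 is drawn with a triple bond to C6, and C6 carries the dioxolanyl group, attached through that group's carbon between the two oxygens. The ring of that group has five atoms, two of them oxygen, and it stands unchanged on both sides of the arrow. C6 and N8 are the two ends of the open chain N8, C1, N5, N7, C6, and on the left they are unbonded. On the right they are bonded, so the chain closes to a ring. The isopropyl group stays on N8 in that ring, the methyl group on C1 and the dioxolanyl group on C6. The product as drawn carries no formal charges.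

As drawn, from left to right, this step is a ring closure of an N-imidoyl nitrile imine to a 4H-1,2,4-triazole.

C6-N8 is the one bond that the drawing marks as forming. C1-N8 is drawn double on the left, C6-N7 triple and N5-C1 single, and on the right each of these lies in the ring.

Conventions, for later me: unless something else is named, an energy here is an electronic energy at B3LYP-D3(BJ)/def2-SVP in the gas phase and a barrier is counted from the minimum at the reactant end of the path. For the bonds, the bond orders are of Wiberg's kind, in the IAO basis and the charges are IAO charges.

The bond to watch along the path is C6-N8. The point at 1% of the stretch of the path in which the bonds change has an electronic energy at B3LYP-D3(BJ)/def2-SVP in the gas phase of 6.5 kcal/mol above the minimum at the reactant end of the path, with 2.64 Å for C6-N8 (bond order 0.12).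

Where does the transition state lie? The transition state is reached at 16% of the stretch of the path in which the bonds change.

How high is that barrier? The calculation gives a 7.0 kcal/mol barrier above the minimum at the reactant end of the path, in electronic energy at B3LYP-D3(BJ)/def2-SVP in the gas phase. Beside that stands a 5.8 kcal/mol barrier above the minimum at the reactant end of the path, in electronic energy at ωB97M-V/def2-TZVP//B3LYP-D3(BJ)/def2-SVP in the gas phase.

How far has the forming C6-N8 bond come at the transition state? At the transition state the forming bond stands at 12% of its change in bond order; under 40% counts as early and over 60% as late, so it is early; the per cent of the stretch measures something else, the place on the way.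

The path runs in two stages through a single transition state, with no minimum between them.

By which place on the path has C6-N8 made half of its change? C6-N8 has made half of its change by 55% of the stretch of the path in which the bonds change.

Then look at C6-N8 again, the bond that closes the ring. The point at 97% of the stretch of the path in which the bonds change has an electronic energy at B3LYP-D3(BJ)/def2-SVP in the gas phase of 34.0 kcal/mol below the minimum at the reactant end of the path, with 1.48 Å for C6-N8 (bond order 1.13). The point at 97% of that stretch is not the path's end: its energy stands 22.5 kcal/mol above the minimum at the product end of the path. The step has a reaction energy that comes to -56.5 kcal/mol between the minima at the two ends of the path, in electronic energy at B3LYP-D3(BJ)/def2-SVP in the gas phase. This step's reaction energy is better taken from ωB97M-V/def2-TZVP, which on the same geometries gives -63.8 kcal/mol.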